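First thought the forecaster would have had on seeing `C[C:2](=O)[N+:7](C)([O-:8])[CH:5](C)C` next to `C[C:2](=O)[N:7](C)[O:8][CH:5](C)C`: this should be a shift of an alkyl carbon from a nitrogen to the oxygen next door. The forecaster reasoned that the breaking and the forming bond share the nitrogen-oxygen bond as a common edge, so that the migrating carbon would sit partly bonded to both heteroatoms in a tight ring of three.

What I can read off the drawings myself. In the reactant N7 carries a formal positive charge and four substituents: the acetyl carbon C2, a methyl group, the oxide O8 with its formal negative charge, and the isopropyl carbon C5. In the product both formal charges are gone. C5-N7 breaks, C5-O8 forms, and the reacting atoms C5, N7 and O8 make a three-membered ring at the saddle point.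

On the barrier, the forecaster argued that a closed-shell shift of this kind should be costly, since the carbon would have to bridge a short bond with poor overlap to both termini. It reasoned that two things should help. The forecaster thought that the two methyl groups on the migrating carbon would stabilise the partial positive charge building there. The forecaster also thought that the acetyl group would weaken the carbon-nitrogen bond, and that conjugation of the product nitrogen with the carbonyl should make giving up the alkyl group cheaper.

On position, the forecaster expected the driving force from charge neutralisation to pull the transition state toward the reactant side, but it reasoned that the three-membered geometry would keep the two partial bonds alike in length. Its guess was therefore central, and it expected the breaking bond to be the longer of the two.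

Now the calculation, geometry before energy. The saddle point shows C5-O8 at 2.08 Å and C5-N7 at 1.99 Å at the transition state. The guess that the breaking bond would be the longer of the two does not hold. A note to self on definitions: the bond orders are of Wiberg's kind, in the IAO basis and the charges are IAO charges, at B3LYP-D3(BJ)/def2-SVP on the data set's geometries. With that settled, the calculation gives a C5-O8 bond order of 0.27 at the transition state and a C5-N7 bond order of 0.38. On how far each has come: C5-O8 has made 24% of its change in bond order, and C5-N7 has made 57% of its change in bond order. At the transition state, C5-O8 is less advanced than C5-N7. For the pair, the two forming and breaking bonds have made 41% of their change in bond order on average at the transition state, and the calculation gives a synchronicity of 0.60 at the transition state. The acetyl link is worth a look too: the calculation gives an N7-C2 bond order of 1.07 at the transition state. The charges come out as C5 with a charge of 0.17 e, N7 with a charge of 0.03 e and O8 with a charge of -0.62 e.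

Convention for the energies: what follows is electronic energy at B3LYP-D3/TZVP in the gas phase wherever nothing else is named, with each barrier counted from the reactant as the data set optimised it on its own. Bond orders and charges are ours, at B3LYP-D3(BJ)/def2-SVP on the geometries of the RGD1 data set; the energies are that set's own, at B3LYP-D3/TZVP; the set assigned the saddle point to this reaction with a trained classifier, and it reports no path followed from it at a DFT level. For the forward climb the calculation gives a 47.2 kcal/mol barrier in electronic energy at B3LYP-D3/TZVP in the gas phase (above the reactant as the data set optimised it on its own). For the balance between the two sides it gives a reaction energy of -25.2 kcal/mol in electronic energy at B3LYP-D3/TZVP in the gas phase (between the molecules of the two sides, each as the data set optimised it on its own). For the way back it gives a reverse barrier of 72.4 kcal/mol in electronic energy at B3LYP-D3/TZVP in the gas phase (above the product as the data set optimised it on its own).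

Item by item, then. On the forming bond: the blind forecast of 2.02 Å for C5-O8 at the transition state was 0.06 Å too short, which counts as a hit. On the breaking bond: the forecast of 2.10 Å for C5-N7 was 0.11 Å too long, which counts as a hit. On where the saddle point lies: the blind forecast that the transition state would be central holds: this is a central transition state. On the height: the blind forecast of 33.0 kcal/mol for the barrier in electronic energy at B3LYP-D3/TZVP in the gas phase (above the reactant as the data set optimised it on its own) was 14.2 kcal/mol too low.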